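I start from the drawing: `c1coc(-[c:8]2nc[cH:5][n:7][n:2]2)n1.CC(C)(Br)[C:4]#[CH:9]>>CC(C)(Br)[c:4]1[cH:5]cn[c:8](-c2ncco2)[cH:9]1.[N:2]#[N:7]`. C8 of the triazine ring carries the oxazole ring and sits between N2 and a second ring nitrogen. C5 carries a hydrogen and sits next to N7. N2 and N7 are bonded to each other. On the alkyne, C4 carries the carbon with the bromine and the two methyl groups, and C9 carries a hydrogen.

Now I read the product. It pairs C5 with C4 and C8 with C9. So C5-C4 and C8-C9 form, and C5-N7 and N2-C8 break. N2 and N7 leave as dinitrogen. The new pyridine ring keeps the oxazole ring on C8 and the bromine-bearing carbon on C4.

The step drawn here, read from left to right, is a Diels-Alder reaction of a triazine or pyridazine with an alkyne in which dinitrogen leaves in the same kinetic step. From the saddle point the path followed at this level leads down to the aromatic ring and dinitrogen and passes the bicyclic adduct's geometry without stopping at a minimum.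

That leaves three questions. How high is the saddle point? Does that figure change when I change the kind of energy? Where does the step end?

I begin with the bare number, and I fix my terms: here the level is ωB97M-V/def2-TZVP//B3LYP-D3(BJ)/def2-SVP in the gas phase, energies are told in electronic energy and a barrier is measured from the separated molecules, save where something else is named. The step carries a 20.5 kcal/mol barrier above the separated molecules, in electronic energy at ωB97M-V/def2-TZVP//B3LYP-D3(BJ)/def2-SVP in the gas phase.

I take the first correction. Now the step carries a 21.3 kcal/mol barrier above the separated molecules, in electronic energy with zero-point energy at ωB97M-V/def2-TZVP//B3LYP-D3(BJ)/def2-SVP in the gas phase. I note the shift as well: going from electronic energy to electronic energy with zero-point energy at B3LYP-D3(BJ)/def2-SVP in the gas phase moves the barrier, counted from the separated molecules, by 0.8 kcal/mol: the two values count as about the same.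

I move on to enthalpy. The calculation gives a 20.8 kcal/mol barrier above the separated molecules, in enthalpy at ωB97M-V/def2-TZVP//B3LYP-D3(BJ)/def2-SVP in the gas phase. Again I note the shift: going from electronic energy to enthalpy at B3LYP-D3(BJ)/def2-SVP in the gas phase moves the barrier, counted from the separated molecules, by 0.3 kcal/mol: the two values count as about the same.

The next figure compares the saddle point with the starting molecules at a chosen temperature and standard state, with thermal motion counted in, and it is the quantity that enters the rate of a step.

For this step I write down a 34.7 kcal/mol barrier above the separated molecules, in free energy (harmonic, 1 atm) at ωB97M-V/def2-TZVP//B3LYP-D3(BJ)/def2-SVP in the gas phase. Going from electronic energy to free energy (harmonic, 1 atm) at B3LYP-D3(BJ)/def2-SVP in the gas phase raises the barrier, counted from the separated molecules, by 14.2 kcal/mol.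

Now I treat the low modes differently. The saddle point then stands at a 35.8 kcal/mol barrier above the separated molecules, in free energy (low modes after Grimme, 1 atm) at ωB97M-V/def2-TZVP//B3LYP-D3(BJ)/def2-SVP in the gas phase.

One choice remains, the standard state. I change it for the harmonic treatment. This yields a 32.8 kcal/mol barrier above the separated molecules, in free energy (harmonic, 1 M) at ωB97M-V/def2-TZVP//B3LYP-D3(BJ)/def2-SVP in the gas phase. I change it for the Grimme treatment too. This yields a 33.9 kcal/mol barrier above the separated molecules, in free energy (low modes after Grimme, 1 M) at ωB97M-V/def2-TZVP//B3LYP-D3(BJ)/def2-SVP in the gas phase.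

That settles the climb, and I turn to where the step leads.

The path has a -98.0 kcal/mol reaction energy between the minima at the two ends of the path, in electronic energy at B3LYP-D3(BJ)/def2-SVP in the gas phase.

The step shows a -102.8 kcal/mol reaction energy between the minima at the two ends of the path, in electronic energy at ωB97M-V/def2-TZVP//B3LYP-D3(BJ)/def2-SVP in the gas phase.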